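`O=[C:7]1[O:1][C@H:6]2[CH:3]=[CH:2][C@:10]1(F)[C:5](C1CC1)=[CH:9]2>>O=[C:7]=[O:1].F[c:10]1[cH:2][cH:3][cH:6][cH:9][c:5]1C1CC1`

`O=[C:7]1[O:1][C@H:6]2[CH:3]=[CH:2][C@:10]1(C(F)(F)F)[C:5](C1CC1)=[CH:9]2>>O=[C:7]=[O:1].FC(F)(F)[c:10]1[cH:2][cH:3][cH:6][cH:9][c:5]1C1CC1`

One class holds both reactions shown: taken from left to right as drawn, either one is a retro-Diels-Alder loss of carbon dioxide from the bicyclic adduct of a 2-pyrone and an alkyne.

Same in both: one bicyclic lactone on the left, its bridgeheads C10 and C6 spanned by three two-atom bridges, C7 and O1, C2 and C3, C5 and C9. C7 carries the carbonyl oxygen, and a cyclopropyl group hangs on C5. Right-hand side, both members: two molecules, carbon dioxide and a benzene ring with two substituents.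

Gone: C10-C7 and C6-O1, the two bonds that tie the lactone bridge to the bridgeheads. Carbon dioxide is C7 with its carbonyl oxygen and O1, and O1-C7 rises to a double bond. The benzene ring is made of C10, C2, C3, C6, C9 and C5, already a six-membered ring on the left, drawn there with single bonds C10-C2, C10-C5, C3-C6 and C6-C9 and double bonds C2-C3 and C5-C9. On the right all six are ring bonds of the benzene ring. No pair of atoms gets a bond it lacked on the left.

One group differs: the fluoro member has fluorine on C10, the trifluoromethyl member a trifluoromethyl group, joined through its carbon. The changed group sits directly on an atom whose bond breaks, C10 being one end of C10-C7. On the left C10 is a bridgehead; on the right it is a ring carbon next to C5, the cyclopropyl carbon of the ring, with C6 opposite it.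

Lower means further towards the negative; at 1.0 kcal/mol or less apart, two reaction energies are too close to call; right-hand side less left-hand side, taken between the separate, relaxed molecules of the two sides: that is either member's reaction energy; structures are not part of the comparison: reactants and products are the gas-phase ones in both media; the level B3LYP-D3(BJ)/def2-SVP and electronic energy are common to the four reaction energies. The fluoro member has a reaction energy of -49.6 kcal/mol in the gas phase, the trifluoromethyl member one of -48.0 kcal/mol; the difference comes to 1.6 kcal/mol, and the lower value belongs to the fluoro member. In a conductor-like polarizable continuum model of acetonitrile, -46.6 kcal/mol is computed as the reaction energy of the fluoro member, -44.9 kcal/mol as that of the trifluoromethyl member; the fluoro member's reaction energy is the lower of the two, by 1.7 kcal/mol. The difference, the trifluoromethyl member's reaction energy less the fluoro member's, is itself a reaction energy: that of a formal exchange, the trifluoromethyl member's reaction run forwards and the fluoro member's run backwards. Putting the conductor-like model of acetonitrile in place of the gas phase shifts the fluoro member's reaction energy by +3.0 kcal/mol and the trifluoromethyl member's by +3.1 kcal/mol; that takes the difference from +1.6 kcal/mol to +1.7 kcal/mol: a change of 0.1 kcal/mol. The count for this class covers 326 pairs built from 245 reactions: by size, reaction energies shift by 3.1 kcal/mol in the median and differences change by 0.3 kcal/mol; eight in ten differences change by no more than 0.5 kcal/mol; of 247 pairs with a lower member in the gas phase, that member is still the lower in the conductor-like model of acetonitrile in 234, the other one in none, and the call is too close in 13; that count includes this pair. If a further pair from the class is to be judged, take the difference in the conductor-like model of acetonitrile to be its value in the gas phase: within 0.5 kcal/mol of that value eight times out of ten; the lower member stays the lower in 234 of 247 pairs that can be ranked; for a single reaction energy the median shift is 3.1 kcal/mol, two times the difference's 0.3 kcal/mol or more; whether the continuum model is right in itself, these counts do not say. Carried over unchanged, this pair's difference would be off by 0.1 kcal/mol, within the 0.5 kcal/mol allowed; in the gas phase as in the conductor-like model of acetonitrile, the lower reaction energy belongs to the fluoro member.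

How often such an estimate holds was counted on some computed cases of the class; for further cases it may hold less often.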